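Begin with what sits at the reacting atoms of this reaction: `c1coc([C:1](CCC/[CH:4]=[CH:9]/[CH:2]=[CH2:7])=[CH2:6])n1>>c1coc([C@@:1]23CCC[C@@H:4]2[CH:9]=[CH:2][CH2:7][CH2:6]3)n1`. As drawn, from left to right, this step is an intramolecular Diels-Alder reaction.

What do you see on C1? You see an oxazole ring, bound through its carbon between oxygen and nitrogen, and a chain of three methylene groups. C1 also carries a double bond to C6, a methylene end with two hydrogens on it. That double bond is the dienophile. Now follow the chain away from C1: past its three methylene groups it reaches C4, which bears one hydrogen. C4 is double-bonded to C9, C9 is singly bonded to C2, and C2 is double-bonded to C7, the other methylene end of the molecule. C9 and C2 each bear one hydrogen. So the four carbons C4, C9, C2 and C7 make up the diene, and one molecule holds both diene and dienophile, linked by the chain.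

Which bonds have to change? Two bonds form: C7-C6 forms, and C4-C1 forms. C2-C9 rises to a double bond. C7-C2 drops to a single bond, C9-C4 drops to a single bond, and C6-C1 drops to a single bond.

What is new in the product, `[CH:2]1=[CH:9][C@H:4]2CCC[C@@:1]2(c2ncco2)[CH2:6][CH2:7]1`? It has a six-membered ring of C1, C6, C7, C2, C9 and C4, and the old chain now closes a five-membered ring that shares the new bond between C1 and C4. C1 bears the oxazole ring, the chain, C6 and C4, and no hydrogen. C4 bears its hydrogen, the chain, C9 and C1. C6 and C7 are methylene groups of the new ring.

Geometries from B3LYP-D3(BJ)/def2-SVP; on them electronic energies in the gas phase, barriers from the reactant at its lowest located minimum. +3.4 kcal/mol: by so much this step's barrier moves from B3LYP-D3(BJ)/def2-SVP, 20.5 kcal/mol, to B3LYP-D3(BJ)/def2-TZVP, 23.9 kcal/mol. That move has a median of +2.9 kcal/mol in its class (329 steps computed alike) and runs from +1.6 kcal/mol to +4.2 kcal/mol in eight of ten: this step lies inside that span. Add the class's median to a barrier at B3LYP-D3(BJ)/def2-SVP: in eight of ten or more of these steps the sum lay within 1.3 kcal/mol of the barrier at B3LYP-D3(BJ)/def2-TZVP; on a next step of the class allow for as much. For this step the sum is 23.4 kcal/mol and the barrier at B3LYP-D3(BJ)/def2-TZVP 23.9 kcal/mol: 0.5 kcal/mol apart, within the allowance.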